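As drawn, the ring of `CO[c:6]1[cH:2][cH:9][cH:4]oc1=O` carries a methoxy group on C6, the carbon directly beside the lactone carbonyl carbon, while C4 holds a hydrogen and the ring oxygen. The alkyne `[CH:8]#[C:5]SC` has a methylthio group on C5 and a hydrogen on C8. The reaction as drawn is `CO[c:6]1c(=O)o[cH:4][cH:9][cH:2]1.CS[C:5]#[CH:8]>>CO[C@:6]12C(=O)O[C@H:4]([CH:9]=[CH:2]1)[CH:8]=[C:5]2SC`. As drawn, from left to right, this step is a Diels-Alder reaction of a 2-pyrone with an alkyne. Two bonds form, C6-C5 and C4-C8, so the carbon with the methoxy group joins the alkyne carbon with the sulfur, and the ring carbon with the oxygen joins the terminal alkyne carbon. In the product, C2-C9 rises to a double bond, and C6-C2 and C9-C4 each drop to a single bond. The triple bond C5-C8 ends as a double bond, and the ester unit remains as the link between C6 and C4.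

How high is the barrier of this step? Is that height one number, or does it move with the method applied to one and the same saddle point? What does the surrounding medium do to it, and where does the path end?

The level is ωB97M-V/def2-TZVP//B3LYP-D3(BJ)/def2-SVP in the gas phase and the energies are given in electronic energy, unless something else is named; a barrier is counted from the separated molecules. For this saddle point the calculation finds a barrier in electronic energy above the separated molecules at ωB97M-V/def2-TZVP//B3LYP-D3(BJ)/def2-SVP in the gas phase that comes to 20.8 kcal/mol. The same structures can also be taken through other methods, and the barrier in electronic energy above the separated molecules in the gas phase, always with the saddle point and the minima on both sides as optimised at B3LYP-D3(BJ)/def2-SVP, comes to 13.7 kcal/mol at B3LYP-D3(BJ)/def2-SVP, 22.7 kcal/mol at B3LYP/6-31G(d), 13.1 kcal/mol at B3LYP-D3(BJ)/6-31G(d), 19.4 kcal/mol at M06-2X/6-311+G(d,p) and 20.8 kcal/mol at ωB97M-V/def2-TZVP. Each of these values can be read against the method that supplied the geometries. Taking the comparisons one at a time, set against B3LYP-D3(BJ)/def2-SVP, B3LYP/6-31G(d)//B3LYP-D3(BJ)/def2-SVP raises the barrier, counted from the separated molecules, by 9.0 kcal/mol, both in electronic energy in the gas phase. In the second comparison, set against B3LYP-D3(BJ)/def2-SVP, B3LYP-D3(BJ)/6-31G(d)//B3LYP-D3(BJ)/def2-SVP moves the barrier, counted from the separated molecules, by 0.6 kcal/mol, which counts as about the same, both in electronic energy in the gas phase. In the third comparison, set against B3LYP-D3(BJ)/def2-SVP, M06-2X/6-311+G(d,p)//B3LYP-D3(BJ)/def2-SVP raises the barrier, counted from the separated molecules, by 5.7 kcal/mol, both in electronic energy in the gas phase.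

The surrounding medium is the last thing varied. In one pair of calculations, going from the gas phase to a conductor-like polarizable continuum model of acetonitrile at B3LYP-D3(BJ)/def2-SVP, in electronic energy, raises the barrier, counted from the separated molecules, by 3.7 kcal/mol, and going from the gas phase to the SMD (solvation model based on density) continuum model of acetonitrile at B3LYP-D3(BJ)/def2-SVP, in electronic energy, raises the barrier, counted from the separated molecules, by 2.6 kcal/mol. In the other pair, going from the gas phase to a conductor-like polarizable continuum model of toluene at B3LYP-D3(BJ)/def2-SVP, in electronic energy, raises the barrier, counted from the separated molecules, by 2.0 kcal/mol, and going from the gas phase to the SMD (solvation model based on density) continuum model of toluene at B3LYP-D3(BJ)/def2-SVP, in electronic energy, raises the barrier, counted from the separated molecules, by 1.1 kcal/mol.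

The path ends at the bicyclic product. The step has a reaction energy of -33.8 kcal/mol in electronic energy between the minima at the two ends of the path at ωB97M-V/def2-TZVP//B3LYP-D3(BJ)/def2-SVP in the gas phase. The calculation also gives a reaction energy of -30.1 kcal/mol in electronic energy between the minima at the two ends of the path at B3LYP-D3(BJ)/def2-SVP in the gas phase.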